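`Fc1cc(F)cc([C:7]([O:9][CH2:3][C:2]#[CH:8])=[CH2:5])c1`

In the reactant a difluorophenyl ring sits on C7, with its two fluorine atoms meta to that link. C7 also bears the ether oxygen O9 and, through a double bond, the methylene end C5. Beyond O9 stands the methylene carbon C3, which carries the alkyne C2-C8, and the alkyne end C8 bears one hydrogen. The step as drawn is `Fc1cc(F)cc([C:7]([O:9][CH2:3][C:2]#[CH:8])=[CH2:5])c1>>Fc1cc(F)cc([C:7](=[O:9])[CH2:5][CH:8]=[C:2]=[CH2:3])c1`. The step drawn here, read from left to right, is a propargyl Claisen-type [3,3]-sigmatropic rearrangement to an allene.

Read along the drawn reactant, the atoms C5, C7, O9, C3, C2 and C8 make an open chain with C5 and C8 at its ends. At the saddle point these reacting atoms form a ring of six atoms. Between the two drawn structures one bond forms and one bond breaks: the new bond C5-C8 joins the two ends of the chain, and O9-C3 breaks, which severs the ether link. C7-O9 rises to a double bond, and C5-C7 drops to a single bond. C3-C2 rises to a double bond, and C2-C8, a triple bond in the reactant, drops to a double bond. No hydrogen atom changes its carbon, and the ring with its fluorine atoms takes no part in these changes. The product is a ketone with its carbonyl group at C7, and C5 is now a methylene link between C7 and C8. C2 stands between two double bonds in the new allene unit, which ends in the methylene carbon C3.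

Barriers from the reactant at its lowest located minimum, in electronic energy, in the gas phase, on geometries optimised at B3LYP-D3(BJ)/def2-SVP. At M06-2X/def2-TZVP this step's barrier is 30.2 kcal/mol, at ωB97M-V/def2-TZVP 29.3 kcal/mol: a move by -0.9 kcal/mol. That move has a median of -1.3 kcal/mol in its class (177 steps computed alike) and runs from -1.8 kcal/mol to -0.9 kcal/mol in eight of ten: this step lies at the upper edge of that span. For a next step of this class computed alike: add the class's median to the barrier at M06-2X/def2-TZVP and allow for 0.5 kcal/mol: in eight of ten or more of these steps the sum lay that near the barrier at ωB97M-V/def2-TZVP. For this step too the sum came within the allowance: 28.9 kcal/mol, 0.4 kcal/mol from its barrier at ωB97M-V/def2-TZVP; without the median added the miss is 0.9 kcal/mol; this step is itself among the 177 steps counted.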